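Which groups sit on and next to the reacting atoms? The reaction as drawn shows them: `C[C:9]1=[C:4](c2cccc([N+](=O)[O-])c2)[CH2:2][S:8](=O)(=O)[CH2:6]1>>C[C:9]([C:4](c1cccc([N+](=O)[O-])c1)=[CH2:2])=[CH2:6].O=[S:8]=O`.

As drawn, from left to right, this step is a cheletropic loss of sulfur dioxide from a 3-sulfolene to a diene.

What does the reactant look like? It is a five-membered ring of four carbons and one sulfur; going round the ring, the atoms are C9, C4, C2, S8 and C6, and C6 is bonded to C9. S8 carries two oxo oxygens, and its two ring neighbours, C2 and C6, are methylene carbons. The ring's double bond joins C9 and C4. C9 bears a methyl group. C4 bears the aryl group, a phenyl ring with a nitro group meta to the point of attachment. The two ends of the ring's double bond thus carry different groups, while the two methylene carbons on sulfur carry hydrogens alone.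

Which bonds break? C2-S8 and C6-S8 break. These are the two bonds that tie sulfur into the ring, and S8 leaves with its two oxygens as the separate molecule `O=S=O`. No new bond joins atoms that were apart in the reactant.

What changes in the carbon framework? C2-C4 rises to a double bond, C9-C6 rises to a double bond, and C4-C9 drops to a single bond. The product `[CH2:6]=[C:9](C)[C:4](=[CH2:2])c1cccc([N+](=O)[O-])c1` is an open-chain diene with methylene ends at C2 and C6; the five-membered ring is gone.

Which parts stand outside these changes? The aryl ring, its nitro group and the methyl group.

Gas phase, electronic energies, barriers from the reactant at its lowest located minimum; the geometries come from B3LYP-D3(BJ)/def2-SVP.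

20.3 kcal/mol at B3LYP-D3(BJ)/def2-SVP, 26.8 kcal/mol at B3LYP-D3(BJ)/def2-TZVP: this step's barrier moves by +6.5 kcal/mol between the two.

The 477 steps of its class computed alike show +5.2 kcal/mol in the median for that change, eight of ten between +3.7 kcal/mol and +6.3 kcal/mol: this step lies over the upper end of that span.

For a next step of this class computed alike: add the class's median to the barrier at B3LYP-D3(BJ)/def2-SVP and allow for 1.5 kcal/mol: so near the sum came to the barrier at B3LYP-D3(BJ)/def2-TZVP in eight of ten or more of these steps.

Tried on this step: 25.5 kcal/mol expected, 26.8 kcal/mol found at B3LYP-D3(BJ)/def2-TZVP: off by 1.3 kcal/mol, inside the allowance. This step's barrier is better taken from ωB97M-V/def2-TZVP, which on the same geometries gives 34.7 kcal/mol.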